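The question is this: how high is the barrier of the step `CC[C@:4]1(c2cccc(C#N)c2)[CH2:5][C:6](=O)[O:7]1>>CC[C:4](c1cccc(C#N)c1)=[O:7].O=[C:6]=[CH2:5]`, and what does the figure depend on?

The bonds C5-C4 and O7-C6 have to break, and no bond between separate atoms has to form. In the same step, C5-C6 rises to a double bond and C4-O7 rises to a double bond. The drawn reactant holds a four-membered ring with one oxygen atom in it. C4 carries an ethyl group and a phenyl ring with a cyano group, and both stay on C4 in the carbonyl compound `CCC(=O)c1cccc(C#N)c1`. C5 and C6 leave as `C=C=O`. One molecule on the left thus gives two molecules on the right.

The step drawn here, read from left to right, is a [2+2] cycloreversion of a beta-lactone to a ketene and a carbonyl compound.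

How high is the saddle point of this step? How does its height depend on the kind of energy quoted? From which point is it counted?

The convention comes at the start: what follows is electronic energy at ωB97M-V/def2-TZVP on geometries from B3LYP-D3(BJ)/def2-SVP in the gas phase wherever nothing else is named, with each barrier counted from the reactant at its lowest located minimum. On that count, the step has a 55.1 kcal/mol barrier in electronic energy above the reactant at its lowest located minimum at ωB97M-V/def2-TZVP//B3LYP-D3(BJ)/def2-SVP in the gas phase.

Now the kinds of energy, one at a time, beginning with zero-point energy. Going from electronic energy to electronic energy with zero-point energy at B3LYP-D3(BJ)/def2-SVP in the gas phase lowers the barrier, counted from the reactant at its lowest located minimum, by 2.7 kcal/mol. The corresponding figure for the step is a 52.4 kcal/mol barrier in electronic energy with zero-point energy above the reactant at its lowest located minimum at ωB97M-V/def2-TZVP//B3LYP-D3(BJ)/def2-SVP in the gas phase.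

Enthalpy is the next kind. Going from electronic energy to enthalpy at B3LYP-D3(BJ)/def2-SVP in the gas phase lowers the barrier, counted from the reactant at its lowest located minimum, by 2.3 kcal/mol. The step then has a 52.8 kcal/mol barrier in enthalpy above the reactant at its lowest located minimum at ωB97M-V/def2-TZVP//B3LYP-D3(BJ)/def2-SVP in the gas phase.

Free energy comes after that, in its harmonic form to begin with. Going from electronic energy to free energy (harmonic, 1 atm) at B3LYP-D3(BJ)/def2-SVP in the gas phase lowers the barrier, counted from the reactant at its lowest located minimum, by 3.0 kcal/mol. Counted this way, the step has a 52.1 kcal/mol barrier in free energy (harmonic, 1 atm) above the reactant at its lowest located minimum at ωB97M-V/def2-TZVP//B3LYP-D3(BJ)/def2-SVP in the gas phase.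

How are the low modes treated? One treatment is that after Grimme. Going from electronic energy to free energy (low modes after Grimme, 1 atm) at B3LYP-D3(BJ)/def2-SVP in the gas phase lowers the barrier, counted from the reactant at its lowest located minimum, by 3.0 kcal/mol. With this treatment, the step has a 52.1 kcal/mol barrier in free energy (low modes after Grimme, 1 atm) above the reactant at its lowest located minimum at ωB97M-V/def2-TZVP//B3LYP-D3(BJ)/def2-SVP in the gas phase.

One choice remains within free energy. The standard state of a free energy is the reference condition at which each species is taken to stand, and for a dissolved species this is a fixed molar concentration. With the harmonic treatment, the other standard state gives a 52.1 kcal/mol barrier in free energy (harmonic, 1 M) above the reactant at its lowest located minimum at ωB97M-V/def2-TZVP//B3LYP-D3(BJ)/def2-SVP in the gas phase. With the low modes after Grimme, it gives a 52.1 kcal/mol barrier in free energy (low modes after Grimme, 1 M) above the reactant at its lowest located minimum at ωB97M-V/def2-TZVP//B3LYP-D3(BJ)/def2-SVP in the gas phase.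

From where is the barrier counted? Every barrier so far starts from the zero named in the convention. The minimum at the reactant end of the path is a starting point of its own. Counted from it, the step has a 55.0 kcal/mol barrier in electronic energy above the minimum at the reactant end of the path at ωB97M-V/def2-TZVP//B3LYP-D3(BJ)/def2-SVP in the gas phase.

Where does the step lead?

The step has a reaction energy of 22.3 kcal/mol in electronic energy between the minima at the two ends of the path at B3LYP-D3(BJ)/def2-SVP in the gas phase.

It has a reaction energy of 24.7 kcal/mol in electronic energy between the minima at the two ends of the path at ωB97M-V/def2-TZVP//B3LYP-D3(BJ)/def2-SVP in the gas phase.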